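`CCC(C)(C)[CH:7]=[O+:4][BH-:9](C)C`

Take nothing on trust and start with the drawing. C7 carries one hydrogen, a double bond to O4, and a quaternary carbon that bears two methyl groups and an ethyl group. O4 has a positive formal charge and is bonded to B9. B9 has a negative formal charge and holds two methyl groups and H9. The reaction as drawn is `CCC(C)(C)[CH:7]=[O+:4][BH-:9](C)C>>CCC(C)(C)[CH2:7][O:4][B:9](C)C`. The step drawn here, read from left to right, is a hydride shift from boron to carbon in the Lewis adduct of a borane and a carbonyl compound.

Now read the two sides against each other, atom by atom. H9 leaves B9 and ends on C7: H9-C7 forms and B9-H9 breaks. C7-O4 drops to a single bond. O4 is bonded to B9 on both sides, and both formal charges are gone on the right. C7 now carries two hydrogens, the former H9 among them, and it keeps its quaternary carbon with that carbon's three groups. B9 keeps its two methyl groups and is left with three bonds.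

The drawing holds no energies and no distances. It does not say how far H9 stands from C7, or how high the way across is. Those have to come from the calculation, and two conventions apply to them. Unless something else is named, an energy here is an electronic energy at B3LYP-D3(BJ)/def2-SVP in the gas phase, and a barrier is counted from the minimum at the reactant end of the path. Also, by bond order is meant the Wiberg bond order in the IAO basis. Along the path the bonds change in one stage.

Where do H9, C7 and B9 stand at the opening of that stretch? At 1% of the stretch of the path in which the bonds change the electronic energy at B3LYP-D3(BJ)/def2-SVP in the gas phase is 12.0 kcal/mol above the minimum at the reactant end of the path, with H9-C7 at 2.14 Å (bond order 0.04), B9-H9 at 1.24 Å (0.88). Keep an eye on H9, the one atom that changes its neighbour.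

Where on the path does the transition state lie? The transition state comes at 20% of the stretch of the path in which the bonds change. And how high does it stand? The calculation finds a barrier above the minimum at the reactant end of the path, in electronic energy at B3LYP-D3(BJ)/def2-SVP in the gas phase that comes to 12.9 kcal/mol. Beside it stands a barrier above the minimum at the reactant end of the path, in electronic energy at ωB97M-V/def2-TZVP//B3LYP-D3(BJ)/def2-SVP in the gas phase that comes to 12.3 kcal/mol.

How far have H9-C7 and B9-H9 moved in bond order at that saddle point? At the transition state the two forming and breaking bonds stand, on average, at 13% of their change in bond order; under 40% counts as early and over 60% as late, so it is early; the per cent of the stretch measures something else, the place on the way.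

A sceptic still wants to see the other side of the stretch. What has become of H9, between C7 and B9, out there? At 98% of the stretch of the path in which the bonds change the electronic energy at B3LYP-D3(BJ)/def2-SVP in the gas phase is 20.5 kcal/mol below the minimum at the reactant end of the path, with H9-C7 at 1.12 Å (bond order 0.88), B9-H9 at 1.96 Å (0.04). The path goes on beyond the point at 98% of that stretch: the energy there is still 21.8 kcal/mol above the minimum at the product end of the path. End to end, the calculation reports a reaction energy between the minima at the two ends of the path, in electronic energy at B3LYP-D3(BJ)/def2-SVP in the gas phase that comes to -42.3 kcal/mol.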